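`CC(C)(C)OC(=O)[CH2:3][C:2](=O)[CH:7]=[N+:1]=[N-:8]`

The reactant is an open chain with a diazo group at one end and a tert-butyl ester group at the other: C7 bears one hydrogen and the diazo nitrogens N1 and N8, C2 is the ketone carbonyl carbon next to it, and C3 is the methylene carbon between C2 and the ester carbonyl carbon. The reaction as drawn is `CC(C)(C)OC(=O)[CH2:3][C:2](=O)[CH:7]=[N+:1]=[N-:8]>>CC(C)(C)OC(=O)[CH2:3][CH:7]=[C:2]=O.[N:1]#[N:8]`. As drawn, from left to right, this step is a Wolff rearrangement.

One molecule stands on the left of the arrow and two on the right. In the reactant, C2 is bonded to its carbonyl oxygen, to C3 and to C7. C7-N1 is drawn as a double bond, and N1 is bonded to C7 and N8 alone. N1 carries the formal positive charge and N8 the formal negative charge. Two bonds break: C7-N1, which separates the nitrogen pair from the carbon chain, and C3-C2, which separates the methylene carbon from the ketone carbonyl carbon. One bond forms: C3-C7 joins the methylene carbon to the carbon that bore the diazo group. C2-C7, drawn single in the reactant, rises to a double bond. N1-N8, drawn double in the reactant, is drawn triple in the dinitrogen on the right. The tert-butyl ester group appears unchanged on both sides of the arrow, and C3 keeps its two hydrogens and its bond to the ester carbonyl carbon. The new organic product is a ketene: C7 bears C3, one hydrogen and a double bond to C2, and C2 bears two double bonds, one to C7 and one to its oxygen.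

Counted from the reactant at its lowest located minimum; in this class one molecule passes through the saddle point; all at B3LYP-D3(BJ)/def2-SVP in the gas phase, the geometries and harmonic frequencies too. Zero-point energy is what a molecule's vibrations keep at absolute zero; a barrier takes in its change from starting point to saddle point. In electronic energy 45.1 kcal/mol, with zero-point energy 41.2 kcal/mol: this reaction's correction comes to -3.9 kcal/mol. Four in five of 104 counted reactions of the class show a correction from -3.9 kcal/mol to -3.3 kcal/mol, median -3.6 kcal/mol. What to try on a further reaction of the class: take off 3.6 kcal/mol, allow a margin of 0.3 kcal/mol; at least four cases in five stayed inside that. Here: 41.5 kcal/mol with the median correction, 41.2 kcal/mol by the calculation: 0.3 kcal/mol apart, inside the margin.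

How often such an estimate holds was counted on some computed cases of the class; for further cases it may hold less often.

With the geometries unchanged, a better level, ωB97M-V/def2-TZVP, gives this step an electronic barrier of 34.3 kcal/mol.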